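`C[N+:4](=[CH2:7])[CH-:5]N.C[CH3:2]`

Two bonds have to be made here, C5-H2 and C7-C2, and one has to be broken, C2-H2. The starting materials are `[CH2:7]=[N+:4](C)[CH-:5]N` and `C[CH3:2]`. In `[CH2:7]=[N+:4](C)[CH-:5]N`, N4 carries the positive charge and a methyl group, C7 is the methylene end of its double bond, and C5 carries the negative charge and an amino group. The partner `C[CH3:2]` offers only carbon-hydrogen bonds and one carbon-carbon bond. H2 has to travel from C2 to C5, and C2 has to end up on C7. C7-N4 drops to a single bond. What comes out is `C[CH2:2][CH2:7][N:4](C)[CH2:5]N`, with no formal charges left and a three-carbon chain on N4.

In the calculation, the reacting atoms N4, C5, H2, C2 and C7 form a ring of five atoms at the saddle point. That saddle point and the minima on both sides were optimised at B3LYP-D3(BJ)/def2-SVP, and each other level here is a single point on those geometries. How high is the barrier, and how much does its number depend on the level behind it?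

The level is B3LYP-D3(BJ)/def2-SVP in the gas phase and the energies are given in electronic energy, unless something else is named; a barrier is counted from the separated molecules. The calculation puts the step at a 33.4 kcal/mol barrier in electronic energy above the separated molecules at B3LYP-D3(BJ)/def2-SVP in the gas phase. A second level, applied to the same structures, gives a 39.1 kcal/mol barrier in electronic energy above the separated molecules at B3LYP/def2-SVP//B3LYP-D3(BJ)/def2-SVP in the gas phase. The third level gives a 38.9 kcal/mol barrier in electronic energy above the separated molecules at M06-2X/def2-TZVP//B3LYP-D3(BJ)/def2-SVP in the gas phase.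

How do these two figures stand against the level that found the geometry? Start with the dispersion term. At B3LYP-D3(BJ)/def2-SVP, in electronic energy, the D3(BJ) dispersion term lowers the barrier, counted from the separated molecules, by 5.7 kcal/mol. Now the third level. Set against B3LYP-D3(BJ)/def2-SVP, M06-2X/def2-TZVP//B3LYP-D3(BJ)/def2-SVP raises the barrier, counted from the separated molecules, by 5.6 kcal/mol, both in electronic energy in the gas phase.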